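`C[C:6](=O)/[C:9](C)=[C:2](/C)[C:5](N)=O`

Which bonds have to be made and broken among C2, C5, C6 and C9 in `C[C:6](=O)/[C:9](C)=[C:2](/C)[C:5](N)=O>>C[C:6](=O)[C:5](N)=O.C[C:2]#[C:9]C`?

The bonds that change in this step: a carbon-carbon bond forms, two carbon-carbon bonds break and a carbon-carbon double bond becomes a triple bond; the members of its class, steps that start from one molecule, drawn from a public data set and recomputed here, share this pattern. In the steps of one class the same bonds change and the same ones share an atom; the members have at most 10 non-hydrogen atoms.

Which labelled bonds are these? The one bond to be made is C5-C6, between two atoms that share no bond in the reactant. The two bonds to be broken are C5-C2 and C6-C9, and each of them joins a carbonyl carbon to a carbon of the double bond.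

What does the starting molecule carry at these atoms? It is a single open-chain molecule, and its double bond C2-C9 bears no hydrogen. C9 holds a methyl group and the acetyl group, whose carbonyl carbon is C6. C2 holds a methyl group and the primary amide group, whose carbonyl carbon is C5. C6 bears its oxygen and a methyl group; C5 bears its oxygen and an amino group. As drawn, C5 and C6 stand on the same side of the double bond.

What do the reacting atoms form at the saddle point? There C2, C5, C6 and C9 form a ring of four atoms, running from C9 through C2 and C5 to C6.

What is new in the products? One molecule gives two. The ketoamide has C5-C6 as its new bond, which joins the ketone carbon directly to the amide carbon. In the alkyne, C2-C9 rises to a triple bond, and C2 and C9 each bear one methyl group.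

Measured from the minimum at the reactant end of the path, the two barriers share one level, B3LYP-D3(BJ)/def2-SVP in the gas phase, which also gave geometries and harmonic frequencies; in this class one molecule passes through the saddle point. A barrier with zero-point energy is the electronic barrier plus the change in the energy that vibrations retain at absolute zero. For this step the calculation gives 89.2 kcal/mol in electronic energy and 86.5 kcal/mol with zero-point energy: its correction is -2.7 kcal/mol. Among 52 steps of this class the correction runs from -3.9 kcal/mol to -2.8 kcal/mol in four cases of five, with -3.4 kcal/mol as its median; the step told here lies over that range. A margin of 0.6 kcal/mol around the electronic barrier less 3.4 kcal/mol took in at least four in five of these steps: keep it for a further step. Here: 85.8 kcal/mol with the median correction, 86.5 kcal/mol by the calculation: 0.7 kcal/mol apart, outside the margin.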